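`[C@H]1(Oc2ccccc2OC1)CN(C)[CH2:3][CH:2]1[CH2:9][CH2:1][N:6]([c:7]2nccc[n:8]2)[CH2:5][CH2:4]1`

The molecule strings together a benzodioxane unit, a piperidine ring and a pyrimidine ring. The pyrimidine is joined through its carbon C7 directly to the piperidine nitrogen N6, and the piperidine carbon C2, across the ring from N6, carries the methylene C3. That methylene leads to a tertiary amine bearing a methyl group and a further methylene, which ends on the dioxane ring fused to the benzene of the benzodioxane. The structure is drawn here: `[C@H]1(Oc2ccccc2OC1)CN(C)[CH2:3][CH:2]1[CH2:9][CH2:1][N:6]([c:7]2nccc[n:8]2)[CH2:5][CH2:4]1`. The step is a piperidine ring moving out of its chair. The atoms in motion are the ring atoms C4-C5-N6-C1-C9-C2, with C2 holding the side chain and N6 holding the pyrimidine. C3 on C2 is equatorial in the starting chair. A neural network potential named OrbMol v2 supplied both geometries and energies.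

The forecaster read the ring as a saturated one whose nitrogen N6 passed its electron pair into the electron-poor pyrimidine, leaving N6 nearly flat with the C7 bond lying by the mean ring plane. The forecaster reasoned that a flattened nitrogen softened the torsions around C5-N6 and N6-C1, and that the half-chair-like transition region therefore cost a little less than in the all-carbon ring, with the shorter carbon-nitrogen bonds pushing the other way only slightly. The pyrimidine was taken to stay conjugated and to twist only modestly, as its ring nitrogens, N8 among them, had no hydrogens and met the hydrogens on C1 and C5 only mildly. Some of that strain was thought to ease in a twist form, offsetting part of the eclipsing penalty. The side chain through C3 was judged able to stay pseudo-equatorial in a twist-boat at little cost. The amine chain and the benzodioxane unit lay far away and were taken only to reorient, although a folded contact in the gas phase was allowed a minor shift in energy. On these grounds the forecaster settled on a barrier slightly below the carbocyclic value and a twist-boat well above the chair.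

The potential aims to copy ωB97M-V in def2-TZVPD. The ring sets out as a chair and ends as a boat-like form. The sum of the three bond angles at N6 is about 360° in the chair, 360° at the top of the barrier and about 360° in the boat-like form. At the top of the barrier the departure from flat about N6-C7 comes to about 0°. Counting starts at the first minimum, with gas-phase electronic energy. The calculation gives a 6.4 kcal/mol barrier. A single initial conformer underlies the barrier. Counted from the start, the final form is 3.9 kcal/mol higher. The profile also gives 2.5 kcal/mol for the reverse step. The step stops short of the other chair, which was left out. Against the forecast, on the barrier the forecaster said 9.8 kcal/mol, which is 3.4 kcal/mol too high. For end minus start the forecast was 4.9 kcal/mol, 1.0 kcal/mol too high.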